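Let us put both reactions on the board and read them as drawn. The pentafluorophenyl member comes up like this: `[N-:5]=[N+:9]=[O:6].Fc1c(F)c(F)c([C:7]#[CH:3])c(F)c1F>>Fc1c(F)c(F)c(-[c:7]2[n:5][n:9][o:6][cH:3]2)c(F)c1F`. Beside it we write the 1,3-dioxolan-2-yl member: `[N-:5]=[N+:9]=[O:6].C1COC([C:7]#[CH:3])O1>>C1COC([c:7]2[n:5][n:9][o:6][cH:3]2)O1`. In each, nitrous oxide brings the same three-atom chain, N5, N9 and O6, and the alkyne carries a hydrogen on C3. Two bonds form, O6-C3 and N5-C7, and a ring of five atoms closes. The one thing we have changed sits on C7, an atom that gains a bond. In one member C7 carries a ring carbon of the pentafluorophenyl group, flanked by two carbons that bear fluorine. In the other it carries the saturated carbon of the 1,3-dioxolan-2-yl group, which is joined to two ring oxygens.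

The forecaster argued that the 1,3-dioxolan-2-yl group could not conjugate with the triple bond and would do little for the transition state. The forecaster thought the fluorines of the pentafluorophenyl group would work against donation into the nitrous oxide. It reasoned that conjugation of that ring with C7 would outweigh this. It expected the pentafluorophenyl member to have the lower barrier, by a gap it put a figure on.

Unless something else is named, barriers are counted from the complex of the two partners and given in electronic energy, in the gas phase, at ωB97M-V/def2-TZVP//B3LYP-D3(BJ)/def2-SVP. The blind forecast that the pentafluorophenyl member would have the lower barrier does not hold: the barrier in electronic energy above the complex of the two partners at ωB97M-V/def2-TZVP//B3LYP-D3(BJ)/def2-SVP in the gas phase for the pentafluorophenyl member, 32.7 kcal/mol, is higher than that for the 1,3-dioxolan-2-yl member, 30.2 kcal/mol. As for the size of the gap, the blind forecast of 1.5 kcal/mol for the gap by which the pentafluorophenyl member would lie below the other, both barriers taken in electronic energy above the complex of the two partners at ωB97M-V/def2-TZVP//B3LYP-D3(BJ)/def2-SVP in the gas phase, came out 4.0 kcal/mol too large. In the calculation, the barrier in electronic energy above the complex of the two partners at ωB97M-V/def2-TZVP//B3LYP-D3(BJ)/def2-SVP in the gas phase of the 1,3-dioxolan-2-yl member lies 2.5 kcal/mol below that of the pentafluorophenyl member.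

Now we look at each transition state in turn. By bond order is meant the Wiberg bond order in the IAO basis, at B3LYP-D3(BJ)/def2-SVP. We start at C7, the carbon with the changed group, and so at N5-C7, and then we go across to O6-C3. Taking these bonds one at a time, the two members are about the same in the mean share of their change in bond order that the two forming bonds have made, the share of its change in bond order that O6-C3 has made and the share of its change in bond order that N5-C7 has made, all at the transition state. At the transition state of the pentafluorophenyl member, N5-C7 and O6-C3 are about equally far along. How evenly do the two new bonds come in across the pair? The synchronicity at the transition state of the 1,3-dioxolan-2-yl member, 0.88, is smaller than that at the transition state of the pentafluorophenyl member, 0.97. And where on the path do these saddle points stand? The transition state is early in both members.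

Where does each path end, once the ring is closed? The reaction energy in electronic energy between the minima at the two ends of the path at ωB97M-V/def2-TZVP//B3LYP-D3(BJ)/def2-SVP in the gas phase for the 1,3-dioxolan-2-yl member, -44.8 kcal/mol, is lower than that for the pentafluorophenyl member, -40.6 kcal/mol.

One more pair of numbers goes on the board. The calculation also has a 29.4 kcal/mol barrier in electronic energy above the complex of the two partners at B3LYP-D3(BJ)/def2-SVP in the gas phase for the pentafluorophenyl member. Beside it we write a 26.1 kcal/mol barrier in electronic energy above the complex of the two partners at B3LYP-D3(BJ)/def2-SVP in the gas phase for the 1,3-dioxolan-2-yl member.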